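`O=[C:8]([N:3]=[N+:9]=[N-:1])[CH2:2]Cl`

Start with what hangs on the reacting atoms. C8 is a carbonyl carbon with three neighbours: its oxygen, the methylene carbon C2, and N3, the inner nitrogen of an azide chain. C2 bears the chlorine and two hydrogens besides C8. The chain runs N3, N9, N1, with a formal plus charge on N9 and a formal minus charge on N1. Drawn out, with labels on the reacting atoms: `O=[C:8]([N:3]=[N+:9]=[N-:1])[CH2:2]Cl>>[N:1]#[N:9].O=[C:8]=[N:3][CH2:2]Cl`. As drawn, from left to right, this step is a Curtius rearrangement.

One molecule on the left, chloroacetyl azide; two on the right, dinitrogen and chloromethyl isocyanate. Two bonds break, C2-C8 and N3-N9, and one bond forms, C2-N3. Breaking N3-N9 cuts the azide chain: N9 and N1 leave as a neutral molecule of their own, and N9-N1 rises to a triple bond. Breaking C2-C8 takes the chloromethyl carbon off the carbonyl carbon, and the new C2-N3 bond puts it on the nitrogen that loses N9. C8-N3 rises to a double bond. The chlorine stays on C2 and the oxygen stays on C8, and no bond to hydrogen changes anywhere in the step.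

What is new in the organic product: C2 now has nitrogen as its partner in place of carbon, N3 bears C2 and a double bond to C8, and C8 has just two neighbours, N3 and the oxygen, each joined to it by a double bond. Both formal charges of the azide chain are gone.

Electronic energies in the gas phase, barriers from the reactant at its lowest located minimum; both levels on geometries from B3LYP-D3(BJ)/def2-SVP. Between B3LYP-D3(BJ)/def2-SVP and ωB97M-V/def2-TZVP this step's barrier moves by -8.5 kcal/mol: from 36.7 kcal/mol to 28.2 kcal/mol. The class's own record, 203 steps computed alike: a median move of -8.0 kcal/mol, eight of ten from -9.1 kcal/mol to -7.2 kcal/mol: this step lies inside that span. Add the class's median to a barrier at B3LYP-D3(BJ)/def2-SVP: in eight of ten or more of these steps the sum lay within 1.1 kcal/mol of the barrier at ωB97M-V/def2-TZVP; on a next step of the class allow for as much. Held against this step: the sum, 28.7 kcal/mol, lies 0.5 kcal/mol from the barrier at ωB97M-V/def2-TZVP, 28.2 kcal/mol: inside the allowance.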